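Start with the drawing, `C/[N:4]=[CH:3]/[C:8](C)=[CH:9]\[O:6][SiH:2](C)C>>C[N:4](/[CH:3]=[C:8](/C)[CH:9]=[O:6])[SiH:2](C)C`: on the left, Si2 carries one hydrogen and two methyl groups, and its fourth bond goes to O6. O6 sits on C9, which bears one hydrogen and is double-bonded to C8. C8 bears a methyl group and is joined to C3, which bears one hydrogen and is double-bonded to N4, and N4 carries a methyl group. As drawn, from left to right, this step is a 1,5-shift of a silyl group from oxygen to nitrogen. The molecule on the left is an open chain with two functions: a silyl enol ether at the oxygen end and an imine at the nitrogen end, linked through the C3 and C8 carbons. On the right stands an aldehyde at C9, and N4 now has three single bonds, to its methyl group, to C3 and to Si2, which makes the nitrogen end an enamine. New on the product side is the N4-Si2 bond, and gone is the O6-Si2 bond: Si2 passes from O6 to N4. The drawn double bonds change places along the chain as well. C9-O6 rises to a double bond and C3-C8 rises to a double bond, while N4-C3 drops to a single bond and C8-C9 drops to a single bond. Electronic energies in the gas phase are used throughout; reaction energies are differences between the reactant and the product, each at its lowest located minimum; both levels are run on one set of geometries, from B3LYP-D3(BJ)/def2-SVP. This step's reaction energy is 0.9 kcal/mol at B3LYP-D3(BJ)/def2-SVP and 4.6 kcal/mol at B3LYP-D3(BJ)/def2-TZVP, a shift of +3.7 kcal/mol. In this class, with 38 steps counted, shifts run from +1.1 kcal/mol to +2.2 kcal/mol in eight cases of ten, with a median of +1.5 kcal/mol; this step is not among those counted; it lies over that span. With a further step of this class in hand, the class's rule gives that step's reaction energy at B3LYP-D3(BJ)/def2-TZVP as the one at B3LYP-D3(BJ)/def2-SVP plus 1.5 kcal/mol; 0.7 kcal/mol is the margin, as far as that span reaches from the median; what the margin covers is the shift's spread among the counted steps, not the error of either level. Worked on this step, 0.9 kcal/mol plus 1.5 kcal/mol makes 2.4 kcal/mol; the value computed at B3LYP-D3(BJ)/def2-TZVP is 4.6 kcal/mol, a gap of 2.2 kcal/mol, outside the margin; taken over unchanged, the value at B3LYP-D3(BJ)/def2-SVP would lie 3.7 kcal/mol from the one at B3LYP-D3(BJ)/def2-TZVP.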